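To make, reading `Cl[C:2]#[N+:6][O-:9].O=C1C=CC(=O)N1C[CH:5]=[CH2:3]>>O=C1C=CC(=O)N1C[C@@H:5]1[O:9][N:6]=[C:2](Cl)[CH2:3]1`: C2-C3 and O9-C5, the two new bonds. No bond breaks as drawn, and the product keeps every atom of both molecules.

As drawn, from left to right, this step is a 1,3-dipolar cycloaddition of a nitrile oxide to an alkene.

Note to self on who is who. The nitrile oxide `[O-:9][N+:6]#[C:2]Cl` is a three-atom chain of C2, N6 and O9, with chlorine on C2, a triple bond between C2 and N6, a formal plus charge on N6 and a formal minus charge on O9. The alkene `[CH2:3]=[CH:5]CN1C(=O)C=CC1=O` is maleimide with an allyl group on the imide nitrogen. In that allyl group, C5 is the inner alkene carbon: it bears one hydrogen and the methylene linked to the imide nitrogen. C3 is the outer alkene carbon, a methylene end with two hydrogens. The imide ring has five members: the nitrogen, two carbonyl groups on it, and between them on the other side a carbon-carbon double bond of its own. No label touches that ring, so as drawn it is a bystander in this step.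

The pairing: the carbon end of the chain meets the methylene end of the allyl double bond, and the oxygen end meets the carbon that carries the substituent. At the saddle point the reacting atoms form a ring of five atoms.

New in the product is a five-membered ring of C2, C3, C5, O9 and N6, with the formal charges gone. C2 keeps its chlorine and is double-bonded to N6, C3 is a ring methylene, and C5 is a stereocentre that bears its hydrogen and the methylene to the imide.

Geometries from B3LYP-D3(BJ)/def2-SVP; on them electronic energies in the gas phase, barriers from the complex of the two partners. The two molecules first bind to a complex that lies 8.6 kcal/mol below them at B3LYP-D3(BJ)/def2-SVP; from the separated molecules the saddle point stands at 1.1 kcal/mol: the barriers here count from the complex, where the climb starts. Keep basis-set superposition in mind: with a double-zeta basis, partners that sit close use each other's basis functions, so the complex and the saddle point both come out a few kcal/mol too low relative to the separated molecules. From B3LYP-D3(BJ)/def2-SVP to ωB97M-V/def2-TZVP this step's barrier goes from 9.7 kcal/mol to 13.4 kcal/mol: by +3.7 kcal/mol. Eight of ten of the 1,474 steps of its class computed alike show a move between +1.7 kcal/mol and +3.5 kcal/mol, with a median of +2.7 kcal/mol: this step lies over the upper end of that span. In eight of ten or more of these steps the class's median, added to the barrier at B3LYP-D3(BJ)/def2-SVP, gave the barrier at ωB97M-V/def2-TZVP to within 1.0 kcal/mol: on a next step of the class computed alike allow for that much. For this step too the sum came within the allowance: 12.4 kcal/mol, 1.0 kcal/mol from its barrier at ωB97M-V/def2-TZVP; that allowance is the span's longer side: a step can lie beyond the nearer end of the span and within the allowance; without the median added the miss is 3.7 kcal/mol; this step is one of the 1,474 steps counted.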